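At the reactant end of the path stand two partners, a sulfine and an alkene, and the reaction as drawn runs `CC(C)/[CH:7]=[S+:2]/[O-:1].CCC[CH:4]=[CH2:9]>>CCC[C@H:4]1[O:1][S:2][C@H:7](C(C)C)[CH2:9]1`. As drawn, from left to right, this step is a 1,3-dipolar cycloaddition of a sulfine (a thiocarbonyl oxide) to an alkene. In the sulfine, C7 carries a hydrogen and an isopropyl group and is double-bonded to S2. S2 bears the formal positive charge and is singly bonded to O1, which bears the formal negative charge. The alkene is a terminal one: C9 is its methylene end, and C4 carries a hydrogen and the propyl chain.

Reading across the arrow, two bonds form, C7-C9 and O1-C4. C7-S2 drops to a single bond, and C9-C4 drops to a single bond as well. The new bonds put C9 between C7 and C4, and O1 between C4 and S2. The drawn product is a five-membered ring with sulfur and oxygen as neighbours, and it carries both side chains. In the calculation the reacting atoms form a ring of five atoms at the transition state, of exo shape, with the propyl chain as the reference group. The structures leave open how high the barrier stands and where the transition state lies on the path.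

From here on, energies are given in electronic energy at B3LYP-D3(BJ)/def2-SVP in the gas phase, unless something else is named, and a barrier is counted from the complex of the two partners. Throughout, charges are IAO charges and bond orders are Wiberg bond orders in the IAO basis. The path has a single stage.

The atoms to look at are C7 with C9 and O1 with C4. At 24% of the stretch of the path in which the bonds change the electronic energy at B3LYP-D3(BJ)/def2-SVP in the gas phase is 10.3 kcal/mol above the complex of the two partners, with C7-C9 at 2.47 Å (bond order 0.14), O1-C4 at 2.46 Å (0.11).

Where does the transition state lie? The transition state lies at 45% of the stretch of the path in which the bonds change.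

How high is that saddle point? The calculation gives a 14.0 kcal/mol barrier in electronic energy above the complex of the two partners at B3LYP-D3(BJ)/def2-SVP in the gas phase. Beside it stands a 22.0 kcal/mol barrier in electronic energy above the complex of the two partners at ωB97M-V/def2-TZVP//B3LYP-D3(BJ)/def2-SVP in the gas phase.

How far have the two forming bonds changed at the transition state? The two forming bonds have made 34% of their change in bond order at the transition state, on average: by that measure (under 40% early, over 60% late) it is early; where it lies on the way, in per cent of the stretch, is another measure.

Beyond the transition state, the atoms to look at are again C7 with C9 and O1 with C4. At 98% of the stretch of the path in which the bonds change the electronic energy at B3LYP-D3(BJ)/def2-SVP in the gas phase is 26.4 kcal/mol below the complex of the two partners, with C7-C9 at 1.59 Å (bond order 0.98), O1-C4 at 1.62 Å (0.86).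

At 98% of that stretch the path is not yet at its end: the energy there lies 14.2 kcal/mol above the minimum at the product end of the path. Over the whole step the calculation gives a reaction energy in electronic energy between the minima at the two ends of the path at B3LYP-D3(BJ)/def2-SVP in the gas phase that comes to -40.6 kcal/mol. The def2-SVP basis is too small for the bonds of oxidised sulfur. B3LYP-D3(BJ)/def2-SVP puts this step's reaction energy too low: on the same geometries ωB97M-V/def2-TZVP gives -34.5 kcal/mol.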